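What barrier do two kinds of calculation give for the step below, where does it stand in its class, and what is to be allowed for on a next step of that class?

In the step `N[CH:5]([CH:2]=O)[CH:6](O)[CH2:7]O>>N/[CH:5]=[CH:6]\O.O=[CH:2][CH2:7]O`, an amino group sits on C5, a hydroxyl group on C6, another hydroxyl group on C7, and a doubly bonded oxygen on C2. By its class are meant the steps of two public data sets, computed anew, that share its pattern of bonds formed, broken and changed in order between the same elements.

The reactant is an open chain of four carbons, running C2, C5, C6, C7, with an aldehyde at one end and a primary alcohol at the other. C2 bears one hydrogen beside its oxygen, C5 and C6 bear one hydrogen each, and C7 bears two. The drawing gives no configuration at C5 or C6, and the molecule is neutral.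

Every carbon-carbon bond of the chain changes. C5-C2 breaks, C6-C7 breaks, C7-C2 forms, and C6-C5 rises to a double bond. No hydrogen changes its carbon, and no bond to nitrogen or oxygen stands among the changes, so each of these groups stays on the carbon that bears it in the reactant. At the saddle point the reacting atoms C2, C5, C6 and C7 form a ring of four atoms.

One molecule gives two neutral ones. New in `N/[CH:5]=[CH:6]\O` is the double bond between C5 and C6, which now bear the amino and the hydroxyl group on an alkene, drawn on the same side. New in `O=[CH:2][CH2:7]O`, glycolaldehyde, is the bond C7-C2, which joins the aldehyde carbon to the carbon with the hydroxyl group.

Counted from the minimum at the reactant end of the path: electronic energies, gas phase, geometries from B3LYP-D3(BJ)/def2-SVP throughout. The barrier of this step: 75.0 kcal/mol at M06-2X/def2-TZVP; 74.5 kcal/mol at ωB97M-V/def2-TZVP; the move, -0.5 kcal/mol. Of its class 413 steps are computed alike: for them that move has a median of +0.6 kcal/mol, and eight of ten lie between -0.9 kcal/mol and +1.7 kcal/mol: this step lies inside that span. What to allow for on a next step of this class computed alike: 1.5 kcal/mol around the barrier at M06-2X/def2-TZVP with the class's median added, as in eight of ten or more of these steps. For this step too the sum came within the allowance: 75.6 kcal/mol, 1.1 kcal/mol from its barrier at ωB97M-V/def2-TZVP; taken as it is, the barrier at M06-2X/def2-TZVP misses that at ωB97M-V/def2-TZVP by 0.5 kcal/mol; this step is itself among the 413 steps counted.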